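In `Br[C:5]#[N+:8][O-:1].CC(=O)/[CH:9]=[CH:7]/C(F)(F)F>>CC(=O)[C@@H:9]1[O:1][N:8]=[C:5](Br)[C@H:7]1C(F)(F)F`, the bonds to be made are C5-C7 and O1-C9, and the drawn multiple bonds to be changed are C5-N8 and C7-C9. The step drawn here, read from left to right, is a 1,3-dipolar cycloaddition of a nitrile oxide to an alkene. The nitrile oxide `Br[C:5]#[N+:8][O-:1]` is drawn as a chain running from bromine through C5 and N8 to O1. Bromine sits on C5, a triple bond joins C5 to N8, and a single bond joins N8 to O1. N8 carries the positive formal charge and O1 the negative one, and C5 bears no hydrogen. The alkene `CC(=O)/[CH:9]=[CH:7]/C(F)(F)F` is also a ketone, with its double bond between C9 and C7 and one hydrogen on each of these carbons. C9 bears the acetyl group and C7 the trifluoromethyl group, and the two groups stand trans across the double bond as drawn. Two bonds form between the partners. C5-C7 joins the carbon end of the nitrile oxide to the carbon with the trifluoromethyl group, and O1-C9 joins its oxygen end to the carbon with the acetyl group. C7-C9 drops to a single bond, and C5-N8 drops to a double bond. At the saddle point the reacting atoms form a ring of five atoms, and the carbonyl of the acetyl group is s-cis to the reacting C7-C9 double bond. The product `CC(=O)[C@@H:9]1[O:1][N:8]=[C:5](Br)[C@H:7]1C(F)(F)F` holds a new five-membered ring of O1, N8, C5, C7 and C9 and carries no formal charges. C5 keeps its bromine, while C7 and C9 are now stereocentres, each still with its hydrogen and its group.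

Electronic energies in the gas phase, barriers from the complex of the two partners; both levels on geometries from B3LYP-D3(BJ)/def2-SVP. Counted from the separated molecules this step's barrier at B3LYP-D3(BJ)/def2-SVP is 1.1 kcal/mol: the two first bind to a complex 8.3 kcal/mol below them, and it is from that complex that the climb to the saddle point starts; so the barriers here count from it. Keep basis-set superposition in mind: with a double-zeta basis, partners that sit close use each other's basis functions, so the complex and the saddle point both come out a few kcal/mol too low relative to the separated molecules. At B3LYP-D3(BJ)/def2-SVP this step's barrier is 9.4 kcal/mol, at ωB97M-V/def2-TZVP 12.9 kcal/mol: a move by +3.5 kcal/mol. Its class, 1,474 steps computed alike, has a median of +2.7 kcal/mol for that change, with eight of ten from +1.7 kcal/mol to +3.5 kcal/mol: this step lies at the upper edge of that span. A next step of this class computed alike: its barrier at B3LYP-D3(BJ)/def2-SVP plus the class's median, give or take 1.0 kcal/mol, is what to expect at ωB97M-V/def2-TZVP: it held in eight of ten or more of these steps. For this step too the sum came within the allowance: 12.1 kcal/mol, 0.8 kcal/mol from its barrier at ωB97M-V/def2-TZVP; with nothing added the two barriers lie 3.5 kcal/mol apart; this step is one of the 1,474 steps counted.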